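`C[C:6](O)=[O:2].C=[CH:7][CH:8](C)[OH:3]`

Six atoms, C6, O2, H3, O3, C8 and C7, make up the ring at the saddle point in which the bonds of this step change: `C[C:6](O)=[O:2].C=[CH:7][CH:8](C)[OH:3]>>C[CH:8]=[O:3].C=[CH:7][C:6](C)(O)[OH:2]`. The steps classed with this one are steps that start from two molecules, taken from a public data set and computed anew; they share one pattern of bonds with it: a carbon-carbon bond forms, a hydrogen-oxygen bond forms, a carbon-carbon bond breaks, a hydrogen-oxygen bond breaks, a carbon-oxygen single bond becomes a double bond and a carbon-oxygen double bond becomes a single bond. Of a structure only the changing bonds, and which of them have an atom in common, decide on membership; 10 non-hydrogen atoms is the largest member's size.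

The two molecules of the step are acetic acid, `C[C:6](O)=[O:2]`, and a secondary alcohol with a vinyl group, `C=[CH:7][CH:8](C)[OH:3]`. In the acid, C6 is the carboxyl carbon: it bears a methyl group, a hydroxyl group and a double bond to O2. In the alcohol, C8 bears a methyl group, one hydrogen and the hydroxyl group made of O3 and H3, and it is joined to C7, a vinyl carbon that bears one hydrogen and a double bond to a terminal methylene group. Two bonds form and two break. C7-C6 forms, joining the vinyl carbon of the alcohol to the carboxyl carbon of the acid, and H3-O2 forms at the carbonyl oxygen of the acid. C8-C7 breaks, which separates the vinyl group from the carbon that bears the hydroxyl group, and O3-H3 breaks at that hydroxyl group. C8-O3 rises to a double bond, and C6-O2 drops to a single bond. The products are acetaldehyde, `C[CH:8]=[O:3]`, and a geminal diol, `C=[CH:7][C:6](C)(O)[OH:2]`, in which C6 now bears the vinyl group, a methyl group and two hydroxyl groups.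

In this class two molecules meet at the saddle point; its barriers here are measured from the separated molecules, at B3LYP-D3(BJ)/def2-SVP, on that level's own geometries and harmonic frequencies, each gas ideal at 1 atm, 298.15 K. A free energy of activation holds more than the electronic barrier: the changes in zero-point energy and thermal enthalpy, and the entropy change times minus the temperature. A correction of +11.4 kcal/mol leads from this step's barrier of 51.8 kcal/mol in electronic energy to 63.2 kcal/mol in free energy. +14.5 kcal/mol is the entropy term by itself: where two molecules moved and turned freely, one unit does so at the saddle point, and the rest has become vibration. 109 of this class's steps give a median correction of +10.8 kcal/mol; their middle four fifths span +9.4 kcal/mol to +12.7 kcal/mol; the step told here lies inside that range. With 10.8 kcal/mol added, the electronic barrier met the barrier in free energy within 1.9 kcal/mol in at least four of five counted steps; the same serves for a further step of the class. On this step the rule predicts 62.6 kcal/mol, the calculation finds 63.2 kcal/mol, 0.6 kcal/mol away, inside the margin.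

How often such an estimate holds was counted on some computed cases of the class; for further cases it may hold less often.

On the same geometries the more reliable ωB97M-V/def2-TZVP gives this step an electronic barrier of 61.7 kcal/mol.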